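Let us start with what is on the board: `Fc1ccc([N:2]=[N+:4]=[N-:9])cc1.c1coc(C[C:6]#[CH:1])n1>>Fc1ccc(-[n:2]2[n:4][n:9][c:6](Cc3ncco3)[cH:1]2)cc1`. N2 carries the fluorophenyl group, N9 is the end nitrogen of the azide chain, and N4 sits between them. On the other molecule, C1 carries a single hydrogen, and C6 carries a methylene group that leads to the oxazole ring. As drawn, from left to right, this step is a 1,3-dipolar cycloaddition of an azide to an alkyne. Partner A is `[N-:9]=[N+:4]=[N:2]c1ccc(F)cc1`, which bears N2, N4 and N9, and partner B is `[CH:1]#[C:6]Cc1ncco1`, which bears C1 and C6. Two bonds have to form, N2-C1 and N9-C6. The new ring in the product is a triazole, with five members: three nitrogens and two carbons.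

What would one expect from these structures alone, with no calculation in hand? The forecaster reasoned that neither partner was strongly activated and that the methylene group would insulate the oxazole ring from the triple bond. The forecaster judged that the pairing would carry the barrier of a plain, unactivated azide and alkyne, counted from a weakly bound complex. The forecaster expected N2-C1 to be the shorter contact, since it pictured C1 as the more accessible end of the triple bond. The N9-C6 contact should lag beside the methylene branch. The forecaster assumed that the two bonds would have the same product length, so the shorter contact should be the one further along. The forecaster concluded that N2-C1 should lead.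

Now let us go to the saddle point itself. The optimised structure has lengths of 2.21 Å for N2-C1 and 2.16 Å for N9-C6 at the transition state. The forecast of 2.17 Å for N2-C1 is 0.04 Å shorter than the calculated value and counts as a hit. For the contact at the methylene-bearing carbon, the forecast of 2.28 Å for N9-C6 is 0.12 Å longer than the calculated value and counts as a hit. To give these lengths a scale, we write down where the path ends, with N2-C1 at 1.36 Å at the product end of the path and N9-C6 at 1.37 Å.

How far has each bond come? We need a yardstick for that: bond orders are Wiberg bond orders in the IAO basis and charges are IAO charges, at B3LYP-D3(BJ)/def2-SVP. The saddle point has an N2-C1 bond order of 0.27 at the transition state and an N9-C6 bond order of 0.30. It also carries an N4-N9 bond order of 2.12 and a C1-C6 bond order of 2.54. N2-C1 has covered 22% of the way to its product bond order, and N9-C6 has covered 22% of the way to its product bond order. The blind forecast that N2-C1 would be further along than N9-C6 at the transition state does not hold: at the transition state, N9-C6 and N2-C1 are about equally far along. For the pair of forming bonds, the calculation reports a synchronicity of 0.98 at the transition state. The saddle point is early, and the path has a single stage.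

Which partner gives up electrons on the way there? Partner B has given up 0.03 e of charge at the transition state, and partner A has taken up 0.03 e of charge at the transition state. Turning to the frontier orbitals, the gap from the HOMO of partner A to the LUMO of partner B at B3LYP-D3(BJ)/def2-SVP, 6.1 eV, is larger than the gap from the HOMO of partner B to the LUMO of partner A at B3LYP-D3(BJ)/def2-SVP, 5.7 eV.

How high is the climb? Before we answer, we fix the convention: the level is ωB97M-V/def2-TZVP//B3LYP-D3(BJ)/def2-SVP in the gas phase, the energies are given in electronic energy and a barrier is counted from the complex of the two partners, unless something else is named. For this step the calculation finds a 25.2 kcal/mol barrier above the complex of the two partners, in electronic energy at ωB97M-V/def2-TZVP//B3LYP-D3(BJ)/def2-SVP in the gas phase. The blind forecast of 27.0 kcal/mol for the barrier in electronic energy above the complex of the two partners at ωB97M-V/def2-TZVP//B3LYP-D3(BJ)/def2-SVP in the gas phase lies 1.8 kcal/mol over the calculated value and counts as a hit.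

What does it cost to bend each partner into shape? The electronic distortion energy of partner B at B3LYP-D3(BJ)/def2-SVP in the gas phase, 7.5 kcal/mol, is smaller than that of partner A, 18.8 kcal/mol. On the other side of the ledger stands an electronic interaction energy of -12.6 kcal/mol between the two distorted partners at the transition state at B3LYP-D3(BJ)/def2-SVP in the gas phase.

And where does the step end? The path closes with a reaction energy of -67.7 kcal/mol between the minima at the two ends of the path, in electronic energy at ωB97M-V/def2-TZVP//B3LYP-D3(BJ)/def2-SVP in the gas phase.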